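Which bonds change in the step below, and what does the calculation give for its reaction energy? The step as drawn is `CC(C)[C@@:4](C)([CH3:5])[S@@:3](C)=[O:6]>>CC(C)[C:4](C)=[CH2:5].C[S:3][OH:6]`. The step drawn here, read from left to right, is a sulfoxide syn elimination. In the reactant `CC(C)C(C)(C)[S@@](C)=O`, S3 bears a methyl group and a doubly bonded O6, and it is joined to C4. Beside S3, C4 carries an isopropyl group, a methyl group and the methyl carbon C5, which holds H5. The right side has two molecules: the alkene `[CH2:5]=[C:4](C)C(C)C`, and `C[S:3][OH:6]`, a sulfenic acid with a methyl group on S3 and a hydroxyl group made of O6 and the former H5. On the product side H5-O6 is a new bond, while H5-C5 and C4-S3 are gone. C5-C4, single in the reactant, rises to a double bond. The sulfur-oxygen bond is drawn double in the reactant and single in the product. S3 is drawn as a stereocentre in the reactant, and is not one in the products; the stereo mark on C4 comes only from the labels, as its methyl groups are otherwise identical. Both reaction energies are differences between the separate, relaxed molecules of the two sides, product side less reactant side; everything here is at B3LYP-D3(BJ)/def2-SVP in the gas phase, the geometries and harmonic frequencies too; throughout this class one molecule becomes two. In electronic energy the reaction energy is 12.0 kcal/mol, with zero-point energy 9.3 kcal/mol: this step's correction comes to -2.7 kcal/mol. Zero-point energy is what vibrations hold even at absolute zero; where one molecule splits, some of its vibrations turn into translation and rotation of the two parts, which takes from the product side's zero-point energy. Leaving the class aside and counting all 8,144 computed steps in which one molecule becomes two, none larger than 24 non-hydrogen atoms, the correction has a median of -3.8 kcal/mol, and four in five lie between -5.0 kcal/mol and -2.4 kcal/mol; for any such step of a class not counted here: take 3.8 kcal/mol off its electronic reaction energy; margin 1.4 kcal/mol. -2.9 kcal/mol is the median correction of 93 counted steps of this one class; four in five of them lie from -3.2 kcal/mol to -2.5 kcal/mol; this step lies inside that range. The finer rule puts the reaction energy with zero-point energy of a further step of the class at its electronic reaction energy less 2.9 kcal/mol, margin 0.4 kcal/mol (how far that range reaches from its median); a margin here is on the correction alone, not on the reaction energy's own accuracy. This step by the coarser rule: 8.2 kcal/mol, against 9.3 kcal/mol from the calculation, a gap of 1.1 kcal/mol, inside that rule's margin of 1.4 kcal/mol. The class's rule, worked likewise: 12.0 kcal/mol less 2.9 kcal/mol gives 9.1 kcal/mol, 0.2 kcal/mol from the computed 9.3 kcal/mol, inside the class's margin of 0.4 kcal/mol; here the class's rule comes nearer.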